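Follow the step `C[Si](C)(C)Cc1ccc[c:3]([N:7]=[N+:9]=[N-:4])[n:1]1>>C[Si](C)(C)Cc1ccc[c:3]2[n:7][n:9][n:4][n:1]12` along its path, and state where the transition state lies and how high the barrier is.

The step drawn here, read from left to right, is an azide-tetrazole ring closure.

Start with the groups around the reacting atoms. The starting azide `C[Si](C)(C)Cc1ccc[c:3]([N:7]=[N+:9]=[N-:4])[n:1]1` is built on a six-membered ring that holds one nitrogen atom. That atom is N1, and it carries no substituent of its own. One ring neighbour of N1 is C3, which bears the azide chain. N7 is bound to C3, N9 stands in the middle of the chain with a formal plus charge, and N4 is the terminal atom with a formal minus charge. The other ring neighbour of N1 is a carbon that bears the trimethylsilylmethyl group. The silicon of that group holds three methyl groups and is joined to the ring through a methylene carbon. The remaining ring carbons carry only hydrogen.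

The one bond drawn as new is N1-N4, between the ring nitrogen and the terminal atom of the chain. N1 and N4 are already linked through C3, N7 and N9, so the new bond closes a ring on atoms of one molecule. The product `C[Si](C)(C)Cc1ccc[c:3]2[n:7][n:9][n:4][n:1]12` has a five-membered ring of four nitrogen atoms and one carbon, fused to the six-membered ring, and it is drawn without formal charges. The trimethylsilylmethyl group stays on its ring carbon. C3-N7 and N9-N4 belong to the chain as well, but the bond to watch along the path is N1-N4. The drawn structures leave open the position of the transition state on the path and the height of the barrier.

For the numbers that come next, barriers are counted from the minimum at the reactant end of the path; unless something else is named they are given in electronic energy, in the gas phase, at B3LYP-D3(BJ)/def2-SVP. Throughout, bond orders are Wiberg bond orders in the IAO basis. Along the path the bonds change in one stage.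

The atoms to look at are N1 and N4. In the calculation, 3% into the stretch of the path in which the bonds change, the electronic energy at B3LYP-D3(BJ)/def2-SVP in the gas phase stands at 13.7 kcal/mol above the minimum at the reactant end of the path; N1-N4 is 2.45 Å long (bond order 0.09).

Where does the transition state lie? The transition state comes at 46% of the stretch of the path in which the bonds change. In terms of bond change, judged by how far the bond change has come at the transition state, 35% (under 40% early, over 60% late), the transition state is early; the per cent of the stretch says where it lies on the way, which is another measure.

How high is the transition state? The calculation gives a barrier of 19.1 kcal/mol in electronic energy above the minimum at the reactant end of the path at B3LYP-D3(BJ)/def2-SVP in the gas phase, and beside it stands a barrier of 18.9 kcal/mol in electronic energy above the minimum at the reactant end of the path at ωB97M-V/def2-TZVP//B3LYP-D3(BJ)/def2-SVP in the gas phase.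

Where on the stretch does the change in N1-N4 reach its midpoint? N1-N4 is half changed at 60% of the stretch of the path in which the bonds change.

The bond to look at now is N1-N4. 97% into the stretch of the path in which the bonds change, the electronic energy at B3LYP-D3(BJ)/def2-SVP in the gas phase stands at 3.9 kcal/mol above the minimum at the reactant end of the path; N1-N4 is 1.45 Å long (bond order 1.08).

At 97% of that stretch the path is not yet at its end: the energy there lies 5.3 kcal/mol above the minimum at the product end of the path. The step has a reaction energy of -1.4 kcal/mol in electronic energy between the minima at the two ends of the path at B3LYP-D3(BJ)/def2-SVP in the gas phase.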